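A: On seeing the structures, the forecaster thought of an internal methyl transfer. The reactant `[CH3:1][O:4]/[CH:9]=[O+]\[NH-:3]` carries a formal negative charge on N3 and a formal positive charge on the oxygen next to it. The product `CNOC=O` has no formal charges.

B: Which bonds does that involve?

A: The methyl carbon C1 sits on O4 in the reactant and on N3 in the product. C1-N3 forms and C1-O4 breaks. O4 is drawn singly bonded to C9 at the start and doubly bonded at the end, while the double bond between C9 and the oxygen next to N3 drops to a single bond.

B: How did the forecaster argue from there?

A: The forecaster reasoned that an anionic nitrogen would be a very strong nucleophile. It reasoned that the departure of O4 would turn a charged species into a neutral ester, so the step should be strongly exothermic. Against that, the forecaster argued that the cyclic arrangement could not give C1 a linear line-up of incoming and leaving atoms, and it expected this to keep the barrier from being tiny. Weighing the two, the forecaster expected a moderate barrier.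

B: And the look of the transition state?

A: The forecaster reasoned that a strongly exothermic step should have an early transition state. It expected the bond to O4 to be stretched only somewhat and the new bond to N3 to be still long.

B: Then the geometry. Where does the methyl group start and where does it end?

A: The optimised structures have a C1-O4 distance of 1.45 Å at the reactant end of the path and a C1-N3 distance of 1.46 Å at the product end of the path.

B: And at the saddle point, on the oxygen side?

A: There the calculation finds a C1-O4 distance of 1.91 Å at the transition state. For that bond, the forecast of 1.90 Å for C1-O4 came out 0.01 Å too short, which counts as a hit.

B: The nitrogen side?

A: The same structure shows a C1-N3 distance of 2.36 Å. The forecast of 2.12 Å for C1-N3 came out 0.24 Å too short.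

B: Is it a true saddle point, and what moves in it?

A: It has a single imaginary frequency of 567i cm-1. In that motion, of the stretching of the two forming and breaking bonds in the imaginary mode, C1-O4 makes up 77%.

B: How far have the bonds come? Say what you count in.

A: A word on the scheme: the charges are IAO charges and the bond orders are of Wiberg's kind, in the IAO basis, at B3LYP-D3(BJ)/def2-SVP. By that count, C1-N3 has made 40% of its change in bond order at the transition state, and C1-O4 has made 49% of its change in bond order. As a mean, the two forming and breaking bonds have made 45% of their change in bond order on average. Meanwhile the neighbouring bond shows a bond order of 1.50 for C9-O4.

B: What does that say about the position on the path?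

A: The blind forecast that the transition state would be early does not hold: the transition state is central.

B: Now the energies. By which convention?

A: Here what follows is electronic energy at ωB97M-V/def2-TZVP on geometries from B3LYP-D3(BJ)/def2-SVP in the gas phase wherever nothing else is named, with each barrier counted from the minimum at the reactant end of the path. The two ends of the path are separated by a -64.5 kcal/mol reaction energy in electronic energy between the minima at the two ends of the path at ωB97M-V/def2-TZVP//B3LYP-D3(BJ)/def2-SVP in the gas phase.

B: How high is the climb, and do the functionals differ?

A: One check gives a barrier in electronic energy above the minimum at the reactant end of the path at M06-2X/def2-TZVP//B3LYP-D3(BJ)/def2-SVP in the gas phase that comes to 28.0 kcal/mol. The reference value is a barrier in electronic energy above the minimum at the reactant end of the path at ωB97M-V/def2-TZVP//B3LYP-D3(BJ)/def2-SVP in the gas phase that comes to 24.9 kcal/mol.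

B: And against the forecast?

A: On the height, the blind forecast of 21.0 kcal/mol for the barrier in electronic energy above the minimum at the reactant end of the path at ωB97M-V/def2-TZVP//B3LYP-D3(BJ)/def2-SVP in the gas phase came out 3.9 kcal/mol too low.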